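Two bonds have to be made in `CC[N+:7](=[CH2:1])[O-:6].COC(=O)CC[C:4]#[CH:8]>>CC[N:7]1[CH2:1][CH:8]=[C:4](CCC(=O)OC)[O:6]1`: C1-C8 and O6-C4. C1 is the methylene carbon of `[CH2:1]=[N+:7]([O-:6])CC`, doubly bonded to N7, and O6 is the oxygen on N7. As drawn, N7 carries a positive formal charge and O6 a negative one. C8 is the terminal carbon of the alkyne `[CH:8]#[C:4]CCC(=O)OC`, and C4 is its internal carbon, which bears two methylene groups leading to a methyl ester group. No pair of bonded atoms comes apart. C1-N7 drops to a single bond, and the triple bond C8-C4 becomes a double bond. In `CC[N:7]1[CH2:1][CH:8]=[C:4](CCC(=O)OC)[O:6]1` neither N7 nor O6 carries a formal charge. There the atoms stand in a five-membered ring: N7 is joined to C1 and O6, C1 to C8, C8 to C4, and C4 to O6. The ethyl group stays on N7, and the ester chain stays on C4.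

The step drawn here, read from left to right, is a 1,3-dipolar cycloaddition of a nitrone to an alkyne.

The drawing fixes the two ends and leaves the path between them open: where its highest point lies, how far the bond changes have come there, and how high it stands. Here the level is B3LYP-D3(BJ)/def2-SVP in the gas phase, energies are told in electronic energy and a barrier is measured from the complex of the two partners, save where something else is named. By bond order is meant the Wiberg bond order in the IAO basis. The atoms to look at are C1 and C8 on one side of the forming ring, O6 and C4 on the other. In the calculation, once 3% of the stretch of the path in which the bonds change lies behind, the electronic energy at B3LYP-D3(BJ)/def2-SVP in the gas phase has come to 5.2 kcal/mol above the complex of the two partners; C1-C8 measures 2.63 Å (bond order 0.06), O6-C4 measures 2.57 Å (0.06).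

Where does the transition state lie on this stretch? The transition state comes at 38% of the stretch of the path in which the bonds change. How far have the bond changes come there? Judged by how far the bond changes have come at the transition state, 31% on average (under 40% early, over 60% late), the transition state is early; the per cent of the stretch says where it lies on the way, which is another measure. How high is the transition state? The calculation finds a barrier of 13.5 kcal/mol above the complex of the two partners, in electronic energy at B3LYP-D3(BJ)/def2-SVP in the gas phase, and beside it stands a barrier of 16.9 kcal/mol above the complex of the two partners, in electronic energy at ωB97M-V/def2-TZVP//B3LYP-D3(BJ)/def2-SVP in the gas phase. Along the path the bonds change in one stage.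

The next place to look at is again the pair C1-C8 and O6-C4. Once 50% of the stretch of the path in which the bonds change lies behind, the electronic energy at B3LYP-D3(BJ)/def2-SVP in the gas phase has come to 11.1 kcal/mol above the complex of the two partners; C1-C8 measures 1.97 Å (bond order 0.57), O6-C4 measures 2.12 Å (0.40). The path goes on beyond the point at 50% of that stretch: the energy there is still 54.1 kcal/mol above the minimum at the product end of the path. The whole step carries a -43.0 kcal/mol reaction energy between the minima at the two ends of the path, in electronic energy at B3LYP-D3(BJ)/def2-SVP in the gas phase.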